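`COC[N:9]=[N+:5]=[N-:8].COC[C:1]#[CH:2]`

Two bonds have to be made here, N9-C1 and N8-C2, and as drawn none has to be broken: `COC[N:9]=[N+:5]=[N-:8].COC[C:1]#[CH:2]>>COC[n:9]1[n:5][n:8][cH:2][c:1]1COC`. Look at the left side. What carries the new bonds? In the azide `COC[N:9]=[N+:5]=[N-:8]`, N9 carries a methoxymethyl group, N5 stands in the middle with a formal positive charge, and N8, the end atom, has a formal negative charge. In the alkyne `[CH:2]#[C:1]COC`, C1 carries a methoxymethyl group and C2 carries a hydrogen. So N9 meets the substituted carbon and N8 meets the carbon with the hydrogen. On the right, `COC[c:1]1[cH:2][n:8][n:5][n:9]1COC` is a five-membered ring of N9, N5, N8, C2 and C1, with the two methoxymethyl groups on the neighbouring atoms N9 and C1.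

As drawn, from left to right, this step is a 1,3-dipolar cycloaddition of an azide to an alkyne.

Where do the structures of the calculation come from? The saddle point and the minima on both sides were optimised at B3LYP-D3(BJ)/def2-SVP, and each other level in this case is a single point on those structures. So you have three questions. How high is the barrier at the geometry's own level? How far does that number differ at the other levels? And what becomes of the reaction energy?

Let us fix the convention: the level is B3LYP-D3(BJ)/def2-SVP in the gas phase, the energies are given in electronic energy and a barrier is counted from the separated molecules, unless something else is named. Start with the saddle point, where the calculation gives you a 10.4 kcal/mol barrier above the separated molecules, in electronic energy at B3LYP-D3(BJ)/def2-SVP in the gas phase. And the product side? Here you have a reaction energy of -78.3 kcal/mol between the separate, relaxed molecules of the two sides, in electronic energy at B3LYP-D3(BJ)/def2-SVP in the gas phase.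

Now keep the structures and change the level. Which one comes next? Take the one whose name opens as the geometry's own does. For the saddle point, this single point delivers a 17.2 kcal/mol barrier above the separated molecules, in electronic energy at B3LYP/6-31G(d)//B3LYP-D3(BJ)/def2-SVP in the gas phase. The two ends of the step stand at a reaction energy of -72.4 kcal/mol between the separate, relaxed molecules of the two sides, in electronic energy at B3LYP/6-31G(d)//B3LYP-D3(BJ)/def2-SVP in the gas phase. What is the shift? Set against B3LYP-D3(BJ)/def2-SVP, B3LYP/6-31G(d)//B3LYP-D3(BJ)/def2-SVP raises the barrier, counted from the separated molecules, by 6.8 kcal/mol; both barriers are in electronic energy in the gas phase.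

One name remains, again on the same structures. The saddle point now comes out with a 16.7 kcal/mol barrier above the separated molecules, in electronic energy at M06-2X/6-311+G(d,p)//B3LYP-D3(BJ)/def2-SVP in the gas phase. For the two ends of the step you read a reaction energy of -76.7 kcal/mol between the separate, relaxed molecules of the two sides, in electronic energy at M06-2X/6-311+G(d,p)//B3LYP-D3(BJ)/def2-SVP in the gas phase. And the shift this time? Set against B3LYP-D3(BJ)/def2-SVP, M06-2X/6-311+G(d,p)//B3LYP-D3(BJ)/def2-SVP raises the barrier, counted from the separated molecules, by 6.3 kcal/mol; both barriers are in electronic energy in the gas phase.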